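Here is the molecule: `c1c(n2c(cccc2)c1C(=[O:1])[C:7](=[O:4])[NH:5][c:2]1[c:3](Cl)ccnc1Cl)Cc1ccc(C#N)cc1`. Start at the nitrile on the benzene ring and cross to the opposite ring position, where a methylene bridge leads to the indolizine core and lands beside its shared nitrogen. Two ring carbons further along sits a ketone carbon carrying oxygen O1. That ketone carbon is bonded directly to C7, which carries O4 and the amide nitrogen N5. N5 holds H5 and C2 of a pyridine ring, and C2 lies between C3 and another ring carbon, each bearing a chlorine. What happens here is a rotation about the carbon-nitrogen bond of an N-aryl amide. The moving part is C7-N5, with H5 and the pyridine ring as the groups that swing. The neural network potential OrbMol v2 gave both geometries and energies.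

A forecaster, shown only the drawing and the motion, read the start as the less favoured cis-type amide, with H5 beside O4 and C2 opposite O4 and next to the ketone, where the dichloropyridyl ring crowded the keto-acyl arm and the nitrogen hydrogen found no useful contact. The end looked like the ordinary arrangement, with C2 beside O4 and H5 turned towards O1 for a weak hydrogen-bond contact. With a chlorine on each side, the ring was judged to stand nearly perpendicular to the amide plane, its edge troubling O4 little, and the gas phase was thought to reward the better dipole arrangement of the carbonyls, which placed the end below the start. For the barrier, the forecaster reasoned that twisting broke the donation of the nitrogen lone pair into the C7-O4 carbonyl. The adjacent ketone left C7 hungrier for electrons and strengthened that donation, while the electron-poor ring pulled on the nitrogen, weakened it and eased the pyramidal twisted form. The forecaster weighed these against each other from the stable end, then subtracted the gap between the end and the start. At the saddle point, the lost partial double bond was taken to let C7-N5 stretch almost to a single bond between an acyl carbon and a nitrogen.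

Gas-phase electronic energy is meant, measured from the starting form. The path crosses a saddle point 14.5 kcal/mol above the start. The path started from a single starting conformer. The forecast of 14.5 kcal/mol for the barrier met the computed value. Counted from the start, the final form is 3.8 kcal/mol lower. The end form then faces 18.3 kcal/mol for the reverse step. For end minus start the guess stood at -4.0 kcal/mol, 0.2 kcal/mol too low. The potential aims to copy ωB97M-V with def2-TZVPD.

Now follow the atoms around the axis. H5 and C2 trade places: H5 is on the side of O4 in the first minimum, C2 in the second minimum. The torsion angle O4-C7-N5-H5 passes from about 10° in the first minimum to 119° in the transition state and to about 165° in the second minimum. At the transition state the torsion angle O4-C7-N5-C2 comes to -109°; it is about 180° in the first minimum and about 5° in the second minimum. At the transition state H5 and C2 straddle the carbonyl plane and lean away from O4. C7-N5 runs from 1.37 Å in the first minimum to 1.44 Å at the transition state and to 1.36 Å in the second minimum. For the axis at the transition state the guess was 1.43 Å, 0.01 Å too short. The sum of the three bond angles at N5 goes from 359° in the first minimum to about 345° in the transition state and to 357° in the second minimum. At the transition state C7-O4 comes to 1.19 Å; it is 1.21 Å in the first minimum and 1.21 Å in the second minimum. H5···O1 is 3.7 Å in the first minimum, 2.5 Å at the saddle and 2.1 Å in the second minimum. The twist about N5-C2 (zero when flat) is about 60° in the first minimum, about 20° at the transition state and about 65° in the second minimum. A turn about N5-C2 comes with the motion. Just one of the two ways over the top was calculated.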